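Look at the two molecules before you think of any energy. In `[CH:4]#[N+:8][CH2-:2]` the nitrogen N8 carries a formal positive charge and sits between two carbons: C4, which bears one hydrogen, and C2, a methylene end with a formal negative charge. In `CN(C)[CH:7]=[CH2:3]` a dimethylamino group sits on C7, and C7 is joined by a double bond to the methylene carbon C3. Nothing but hydrogen sits on C3.

What must happen to reach `CN(C)[C@@H:7]1[CH:4]=[N:8][CH2:2][CH2:3]1`? C4-C7 forms and C2-C3 forms. Count the atoms of the product ring: C7, C4, N8, C2 and C3, five in a ring as drawn. The carbon that holds the dimethylamino group ends up next to C4, and the two methylene carbons end up next to each other. C7-C3 drops to a single bond. The link from C4 to N8, drawn triple at the start, is drawn double in the product.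

Now the question that matters today. How high is the barrier, and how does the number depend on the level at which you ask for it? The saddle point and the minima on both sides were optimised at B3LYP-D3(BJ)/def2-SVP, and every other level is a single point on those geometries. You need a convention before you hear any energy: what follows is electronic energy at B3LYP-D3(BJ)/def2-SVP in the gas phase wherever nothing else is named, with each barrier counted from the separated molecules.

Start with the geometry's own level. Here the calculation finds a barrier of 5.9 kcal/mol in electronic energy above the separated molecules at B3LYP-D3(BJ)/def2-SVP in the gas phase. And the product? The ring closure comes with a reaction energy of -62.7 kcal/mol in electronic energy between the separate, relaxed molecules of the two sides at B3LYP-D3(BJ)/def2-SVP in the gas phase.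

Take the next level by name. What does it say on the same geometries? You get a barrier of 9.0 kcal/mol in electronic energy above the separated molecules at ωB97M-V/def2-TZVP//B3LYP-D3(BJ)/def2-SVP in the gas phase. As for the shift, set against B3LYP-D3(BJ)/def2-SVP, ωB97M-V/def2-TZVP//B3LYP-D3(BJ)/def2-SVP raises the barrier, counted from the separated molecules, by 3.1 kcal/mol, both in electronic energy in the gas phase. For the two sides of the equation the result is a reaction energy of -69.9 kcal/mol in electronic energy between the separate, relaxed molecules of the two sides at ωB97M-V/def2-TZVP//B3LYP-D3(BJ)/def2-SVP in the gas phase.

One level remains, with the same basis set as the one before. The product side comes out with a reaction energy of -68.2 kcal/mol in electronic energy between the separate, relaxed molecules of the two sides at ωB97X-D/def2-TZVP//B3LYP-D3(BJ)/def2-SVP in the gas phase. On the same geometries you arrive at a barrier of 9.7 kcal/mol in electronic energy above the separated molecules at ωB97X-D/def2-TZVP//B3LYP-D3(BJ)/def2-SVP in the gas phase. And the shift against the level of the geometry? Set against B3LYP-D3(BJ)/def2-SVP, ωB97X-D/def2-TZVP//B3LYP-D3(BJ)/def2-SVP raises the barrier, counted from the separated molecules, by 3.8 kcal/mol, both in electronic energy in the gas phase.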